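Let us start at the board with what has to change in `CC(C)(C)/[CH:1]=[CH:10]/[N+](=O)[O-].FC(F)(F)[C:4](=[O:5])[O:6][OH:7]>>CC(C)(C)[C@H:1]1[C@H:10]([N+](=O)[O-])[O:7]1.FC(F)(F)[C:4]([OH:5])=[O:6]`: C1-O7, C10-O7 and H7-O5 form, while O7-H7 and O7-O6 break. That is three bonds to make and two to break.

Read the drawing carefully. In the alkene, C1 carries the tert-butyl group and C10 carries the nitro group, and the two carbons are joined by a double bond. In the peracid, O7 is bonded to O6 and to H7, O6 is bonded to C4, and C4 carries the trifluoromethyl group and a double bond to O5. On the product side, O7 is bonded to neither H7 nor O6, and it closes a three-membered ring with C1 and C10. The former H7 is now bonded to O5, C4-O5 drops to a single bond, O6-C4 rises to a double bond, and C1-C10 drops to a single bond. The nitro group stays on C10 and the tert-butyl group on C1. So O7 is the atom at the centre of the drawing: four of the five bonds that form or break end on it. The step drawn here, read from left to right, is an epoxidation of an alkene by a peracid (the Prilezhaev reaction).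

We walk the path from the reactant end and take the open matters as they come. For the numbers on the board, unless the sentence names something else, read every energy as electronic energy at B3LYP-D3(BJ)/def2-SVP in the gas phase and every barrier as measured from the complex of the two partners. Bond orders are Wiberg bond orders in the IAO basis.

We look at O7 and its neighbours C1, C10, O6 and H7, and at O5. In the calculation, once 24% of the stretch of the path in which the bonds change lies behind, the electronic energy at B3LYP-D3(BJ)/def2-SVP in the gas phase has come to 22.3 kcal/mol above the complex of the two partners; C1-O7 measures 2.16 Å (bond order 0.17), C10-O7 measures 2.23 Å (0.17), H7-O5 measures 1.72 Å (0.11), O7-H7 measures 1.00 Å (0.74), O7-O6 measures 1.68 Å (0.71).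

Where does the transition state lie? The transition state lies at 42% of the stretch of the path in which the bonds change.

How high does the transition state stand? The calculation finds a barrier that comes to 24.8 kcal/mol in electronic energy above the complex of the two partners at B3LYP-D3(BJ)/def2-SVP in the gas phase. Beside it stands a barrier that comes to 31.4 kcal/mol in electronic energy above the complex of the two partners at ωB97M-V/def2-TZVP//B3LYP-D3(BJ)/def2-SVP in the gas phase.

How far have the forming and breaking bonds come there? The several forming and breaking bonds have made 28% of their change in bond order at the transition state, on average: by that measure (under 40% early, over 60% late) it is early; where it lies on the way, in per cent of the stretch, is another measure.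

Do the bonds change together or one after the other? Along the path O7-H7 lags behind O7-O6, and along the path C1-O7 changes before O7-H7. Along the path H7-O5 and O7-H7 change together. Along the path the bonds change in one stage.

Now we turn again to O7-O6 and O7-H7, and to C1-O7 and C10-O7. On the computed path, once 74% of the stretch of the path in which the bonds change lies behind, the electronic energy at B3LYP-D3(BJ)/def2-SVP in the gas phase has come to 13.3 kcal/mol above the complex of the two partners; C1-O7 measures 1.71 Å (bond order 0.68), C10-O7 measures 1.76 Å (0.65), H7-O5 measures 1.53 Å (0.27), O7-H7 measures 1.11 Å (0.58), O7-O6 measures 2.14 Å (0.15).

The path goes on beyond the point at 74% of that stretch: the energy there is still 66.6 kcal/mol above the minimum at the product end of the path. The step has a reaction energy that comes to -53.3 kcal/mol in electronic energy between the minima at the two ends of the path at B3LYP-D3(BJ)/def2-SVP in the gas phase.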